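`CC(C)(C)c1cc[c:9](-[c:5]2[n:8][o:4][c:7](=O)[o:6]2)cn1`

C9-N8 has to form, and C9-C5, N8-O4 and C7-O6 have to break, to get from left to right in `CC(C)(C)c1cc[c:9](-[c:5]2[n:8][o:4][c:7](=O)[o:6]2)cn1>>CC(C)(C)c1cc[c:9]([N:8]=[C:5]=[O:6])cn1.O=[C:7]=[O:4]`. The step drawn here, read from left to right, is a loss of carbon dioxide from a dioxazolone to an isocyanate (the Lossen type). On the left, C5, N8, O4, C7 and O6 make up a five-membered ring, and C5 is bonded to C9 of the six-membered ring that carries the tert-butyl group. On the right, C9 is bonded to N8, C5 stands between N8 and O6, and C7 leaves with O4 and its own carbonyl oxygen as carbon dioxide. C5-O6 rises to a double bond, and O4-C7 rises to a double bond.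

Two things interest me as someone who makes molecules. How high is the saddle point between these two sides? And how much does that figure differ from one level to another?

The structures all come from one source: the saddle point and the minima on both sides were optimised at B3LYP-D3(BJ)/def2-SVP, and every other level here is a single point on those structures. What follows is electronic energy at B3LYP-D3(BJ)/def2-SVP in the gas phase wherever nothing else is named, with each barrier counted from the reactant at its lowest located minimum. The climb to the saddle point comes out as a barrier of 41.8 kcal/mol in electronic energy above the reactant at its lowest located minimum at B3LYP-D3(BJ)/def2-SVP in the gas phase. The step as a whole carries a -41.4 kcal/mol reaction energy in electronic energy between the separate, relaxed molecules of the two sides at B3LYP-D3(BJ)/def2-SVP in the gas phase.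

One other level keeps the basis set of the geometry's level and leaves off its correction term. Its single point gives a barrier of 42.1 kcal/mol in electronic energy above the reactant at its lowest located minimum at B3LYP/def2-SVP//B3LYP-D3(BJ)/def2-SVP in the gas phase. For the two sides it returns a -44.9 kcal/mol reaction energy in electronic energy between the separate, relaxed molecules of the two sides at B3LYP/def2-SVP//B3LYP-D3(BJ)/def2-SVP in the gas phase. Set against B3LYP-D3(BJ)/def2-SVP, B3LYP/def2-SVP//B3LYP-D3(BJ)/def2-SVP moves the barrier, counted from the reactant at its lowest located minimum, by 0.3 kcal/mol, which counts as about the same, both in electronic energy in the gas phase.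

Now the correction term stays on and the basis set is swapped. That swap brings a barrier of 40.8 kcal/mol in electronic energy above the reactant at its lowest located minimum at B3LYP-D3(BJ)/6-31G(d)//B3LYP-D3(BJ)/def2-SVP in the gas phase. The step as a whole then carries a -36.2 kcal/mol reaction energy in electronic energy between the separate, relaxed molecules of the two sides at B3LYP-D3(BJ)/6-31G(d)//B3LYP-D3(BJ)/def2-SVP in the gas phase. Set against B3LYP-D3(BJ)/def2-SVP, B3LYP-D3(BJ)/6-31G(d)//B3LYP-D3(BJ)/def2-SVP moves the barrier, counted from the reactant at its lowest located minimum, by 1.0 kcal/mol, which counts as about the same, both in electronic energy in the gas phase.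

A different method enters next, and it comes with two basis sets. Its first pairing gives a barrier of 46.6 kcal/mol in electronic energy above the reactant at its lowest located minimum at M06-2X/6-311+G(d,p)//B3LYP-D3(BJ)/def2-SVP in the gas phase. For the two sides, that pairing returns a -41.8 kcal/mol reaction energy in electronic energy between the separate, relaxed molecules of the two sides at M06-2X/6-311+G(d,p)//B3LYP-D3(BJ)/def2-SVP in the gas phase. Set against B3LYP-D3(BJ)/def2-SVP, M06-2X/6-311+G(d,p)//B3LYP-D3(BJ)/def2-SVP raises the barrier, counted from the reactant at its lowest located minimum, by 4.8 kcal/mol, both in electronic energy in the gas phase.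

Its second pairing gives a barrier of 52.3 kcal/mol in electronic energy above the reactant at its lowest located minimum at M06-2X/6-31G(d)//B3LYP-D3(BJ)/def2-SVP in the gas phase. The step as a whole there carries a -32.6 kcal/mol reaction energy in electronic energy between the separate, relaxed molecules of the two sides at M06-2X/6-31G(d)//B3LYP-D3(BJ)/def2-SVP in the gas phase. Set against B3LYP-D3(BJ)/def2-SVP, M06-2X/6-31G(d)//B3LYP-D3(BJ)/def2-SVP raises the barrier, counted from the reactant at its lowest located minimum, by 10.5 kcal/mol, both in electronic energy in the gas phase.

The last method returns to the basis set of the geometry's level. Here the climb comes out as a barrier of 48.8 kcal/mol in electronic energy above the reactant at its lowest located minimum at ωB97X-D/def2-SVP//B3LYP-D3(BJ)/def2-SVP in the gas phase. The two sides stand at a -40.1 kcal/mol reaction energy in electronic energy between the separate, relaxed molecules of the two sides at ωB97X-D/def2-SVP//B3LYP-D3(BJ)/def2-SVP in the gas phase. Set against B3LYP-D3(BJ)/def2-SVP, ωB97X-D/def2-SVP//B3LYP-D3(BJ)/def2-SVP raises the barrier, counted from the reactant at its lowest located minimum, by 7.0 kcal/mol, both in electronic energy in the gas phase.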